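Look at the starting ether as drawn, class: `c1coc(-[c:10]2[cH:12][cH:4][c:1]([O:13][CH2:8][CH:5]=[CH2:11])[cH:6][cH:7]2)n1`. What sits on the atoms that will react? O13 joins ring carbon C1 to an allyl group, and it does so through the methylene end of that group, C8. Then comes C5, the middle carbon, and then C11, the terminal alkene carbon. Next to C1 in the ring you find C4, which carries nothing but a hydrogen. Across the ring from C1 stands C10 with the oxazole group on it, and C12 links C10 to C4.

Now draw the change: `c1coc(-[c:10]2[cH:12][cH:4][c:1]([O:13][CH2:8][CH:5]=[CH2:11])[cH:6][cH:7]2)n1>>c1coc([C:10]2=[CH:12][C@@H:4]([CH2:11][CH:5]=[CH2:8])[C:1](=[O:13])[CH:6]=[CH:7]2)n1`. Which bonds must go? C4-C11 forms and O13-C8 breaks. With that, C1-O13 rises to a double bond, C8-C5 rises to a double bond and C5-C11 drops to a single bond. In the ring, C4-C12 drops to a single bond and C12-C10 gains double-bond character. The allyl group now stands on C4, and C1 has become a ketone carbon: `C=CC[C@@H]1C=C(c2ncco2)C=CC1=O`.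

So where is the fork, if the bonds are the same on both routes? It lies in the name of each path. The six atoms C1, C4, C11, C5, C8 and O13 make up the ring in which the bonds form and break. At the saddle point of the chair path they lie roughly as in the chair form of cyclohexane, and on the boat path roughly as in its boat form. Both paths start from this ether and end at this product.

What would you expect from the structures alone? The forecaster reasoned that a chair would keep the ends of the allyl group and the edge of the ring staggered. The forecaster argued that a boat would set C5 directly above C1 in a repulsive eclipsed contact. The oxazole group on C10 should lie too remote to tell the two shapes apart. Ring atoms fixed in a plane should flatten the transition state and moderate the gap between the shapes. The forecaster expected that the chair path would have the lower barrier, and that the gap would stay moderate.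

Now to the energies: here the level is ωB97M-V/def2-TZVP//B3LYP-D3(BJ)/def2-SVP in the gas phase, energies are told in electronic energy and a barrier is measured from the reactant at its lowest located minimum, save where something else is named. The blind forecast that the chair path would have the lower barrier holds: the barrier in electronic energy above the reactant at its lowest located minimum at ωB97M-V/def2-TZVP//B3LYP-D3(BJ)/def2-SVP in the gas phase on the chair path, 40.6 kcal/mol, is lower than that on the boat path, 45.4 kcal/mol. As for the size of the gap, the blind forecast of 3.5 kcal/mol for the gap by which the chair path would lie below the other, both barriers taken in electronic energy above the reactant at its lowest located minimum at ωB97M-V/def2-TZVP//B3LYP-D3(BJ)/def2-SVP in the gas phase, came out 1.3 kcal/mol too small, which counts as a hit.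

What do you write down for the fork? The chair path is favoured over the boat path, of the paths computed: the barrier in electronic energy above the reactant at its lowest located minimum at ωB97M-V/def2-TZVP//B3LYP-D3(BJ)/def2-SVP in the gas phase of the boat path lies 4.8 kcal/mol above that of the chair path. And the far end of the two paths? The reaction energy in electronic energy between the reactant and the product, each at its lowest located minimum at ωB97M-V/def2-TZVP//B3LYP-D3(BJ)/def2-SVP in the gas phase on the chair path, 9.6 kcal/mol, and that on the boat path, 9.6 kcal/mol, are about the same.

Next, the two saddle points, and for those you need a yardstick: bond orders are Wiberg bond orders in the IAO basis and charges are IAO charges, at B3LYP-D3(BJ)/def2-SVP. Where do they stand along the path? In the calculation, the transition state is central in both paths. Here is what the two paths share: the two paths are about the same in the mean share of their change in bond order that the two forming and breaking bonds have made, the charge on C4, the charge on O13, the charge on C8 and the charge on C11, all at the transition state. And what differs? The synchronicity at the chair transition state, 0.70, is larger than that at the boat transition state, 0.63.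

Take C4-C11 and O13-C8, the forming bond and the breaking bond, one path at a time. Start with the chair: at the chair transition state, C4-C11 is less advanced than O13-C8. Over to the boat: O13-C8 is further along than C4-C11 at the boat transition state.

Finally, take the two barriers once again: the barrier in electronic energy above the reactant at its lowest located minimum at B3LYP-D3(BJ)/def2-SVP in the gas phase on the chair path, 34.6 kcal/mol, is lower than that on the boat path, 38.2 kcal/mol.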